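The hydrogen member: `[CH:4]#[N+:9][S-:8].CS[CH:6]=[CH2:1]>>CS[C@H:6]1[CH:4]=[N:9][S:8][CH2:1]1`

The isobutyl member: `CC(C)C[C:4]#[N+:9][S-:8].CS[CH:6]=[CH2:1]>>CS[C@H:6]1[C:4](CC(C)C)=[N:9][S:8][CH2:1]1`

Each of the two reactions drawn here, read from left to right, is a 1,3-dipolar cycloaddition of a nitrile sulfide to an alkene.

The alkene partner is the same in the hydrogen member and the isobutyl member: methyl vinyl sulfide, in which C6 carries the methylthio group and C1 is the unsubstituted methylene end. The other partner in each is a nitrile sulfide, drawn with a triple bond from C4 to a positively charged N9, and with N9 bonded to a negatively charged S8. Two bonds form in each member, C4-C6 and S8-C1, and no bond breaks. C6-C1 drops to a single bond, and C4-N9, drawn triple in the nitrile sulfide, is drawn double in the product.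

One group differs between the members, and it sits on C4, an atom that gains a bond. In the hydrogen member C4 bears a hydrogen atom; in the isobutyl member it bears an isobutyl group, attached through that group's methylene carbon. Each product is a five-membered ring of one sulfur, one nitrogen and three carbon atoms. The ring runs from C1 through S8, N9, C4 and C6 back to C1, with the methylthio group on C6 and the varied group on C4.

Each structure is the one optimised at B3LYP-D3(BJ)/def2-SVP, whatever the level of its energy; which barrier is the lower is said only for gaps over 1.0 kcal/mol; every barrier below is an electronic energy in the gas phase; a barrier means, for both members, the height above the separated molecules.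

The hydrogen member's barrier stands at 5.9 kcal/mol and the isobutyl member's at 4.8 kcal/mol at B3LYP-D3(BJ)/def2-SVP, a gap of 1.1 kcal/mol with the isobutyl member as the lower.

At B3LYP-D3(BJ)/def2-TZVP, the hydrogen member has a barrier of 8.3 kcal/mol and the isobutyl member one of 8.4 kcal/mol: 0.1 kcal/mol apart, and so too close to call.

The change from B3LYP-D3(BJ)/def2-SVP to B3LYP-D3(BJ)/def2-TZVP moves the hydrogen member's barrier by +2.4 kcal/mol and the isobutyl member's by +3.6 kcal/mol; with its sign, as the isobutyl member's barrier less the hydrogen member's, the gap reads -1.1 kcal/mol and then +0.1 kcal/mol: a move of 1.2 kcal/mol.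

Over 522 counted pairs, made of 364 reactions of this class, the median size of a barrier's move is 2.7 kcal/mol, that of a gap's move 0.4 kcal/mol; 0.8 kcal/mol or less is the move of eight gaps in ten; the order that is called at B3LYP-D3(BJ)/def2-SVP, in 284 pairs, stands at B3LYP-D3(BJ)/def2-TZVP in 254, is turned round in none and is too close to call in 30; the count takes in this pair too.

Turning to a further pair of the class, the gap at B3LYP-D3(BJ)/def2-TZVP is usually found within 0.8 kcal/mol of the gap at B3LYP-D3(BJ)/def2-SVP; the barriers themselves move at least twice as far: 2.7 kcal/mol in the median against 0.4 kcal/mol; these numbers leave aside how near either level comes to the truth.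

Worked on this pair: a move of 1.2 kcal/mol, beyond the allowance of 0.8 kcal/mol; the pair's order, called at B3LYP-D3(BJ)/def2-SVP, comes too close to call at B3LYP-D3(BJ)/def2-TZVP.

How often such an estimate holds was counted on some computed cases of the class; for further cases it may hold less often.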